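Student: From the drawn structures alone, how close can somebody come to the barrier and the transition state of this step?

Tutor: Begin with what the forecaster had in front of it. It could see the structures, the bonds that change, the level and the medium. It could see no number from the calculation. The reaction as drawn is `Fc1ccc(/[CH:1]=[CH:6]/[CH2:2][O:7][C:4](C(Cl)(Cl)Cl)=[NH:9])cc1>>Fc1ccc([C@@H:1]([NH:9][C:4](C(Cl)(Cl)Cl)=[O:7])[CH:6]=[CH2:2])cc1`.

As drawn, from left to right, this step is a [3,3]-sigmatropic rearrangement of an allylic imidate to an amide (the Overman type).

Read the reactant atom by atom. N9 is doubly bonded to C4, and C4 carries the trichloromethyl group and O7. O7 is joined to C2, C2 is joined to C6, and C6 is doubly bonded to C1, which bears the para-fluorophenyl ring. In the product, N9-C1 forms and O7-C2 breaks. C4-O7 rises to a double bond and N9-C4 drops to a single bond. At the other end of the chain, C2-C6 rises to a double bond and C6-C1 drops to a single bond, so C6 and C2 end up as the vinyl group.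

Now follow the forecaster. The forecaster reasoned that the trichloromethyl group would make the breaking carbon-oxygen bond more willing to leave. It reasoned that the allyl fragment would carry some partial positive charge. The forecaster expected the para-fluorophenyl group to stabilize that charge by conjugation at the benzylic position. The forecaster thought that this stabilization would lower the barrier somewhat. It expected the carbon-oxygen bond to be noticeably stretched at the transition state, and it expected the nitrogen-carbon bond to be still rather long. The forecaster judged that the transition state would be central. It argued that both bond changes should be under way and neither near completion. The forecaster guessed one value for the barrier and one for each of the two distances.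

Now we can turn to the calculation, and we take the geometry before any energy. The saddle point has a single imaginary frequency of 345i cm-1. The six reacting atoms form a ring there, and its shape is a chair.

Begin with the bond that must break. The optimised reactant has O7-C2 measuring 1.45 Å at the reactant end of the path. The saddle point has O7-C2 measuring 2.07 Å at the transition state. The forecast of 2.08 Å for O7-C2 came out 0.01 Å too long, which counts as a hit.

Now take the bond that must form. The product has N9-C1 measuring 1.47 Å at the product end of the path. Back at the saddle point, the structure has N9-C1 measuring 2.27 Å at the transition state. The forecast of 2.25 Å for N9-C1 came out 0.02 Å too short, which counts as a hit.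

Lengths are one measure, and bond orders are another, so we need a convention for those: by bond order is meant the Wiberg bond order in the IAO basis, by charge the IAO charge, at B3LYP-D3(BJ)/def2-SVP. With that settled, how far have the bonds come? The two bonds of the drawing show an N9-C1 bond order of 0.26 at the transition state and an O7-C2 bond order of 0.30. On the amide side of the ring stand a C4-O7 bond order of 1.43 and an N9-C4 bond order of 1.55. On the allyl side stand a C2-C6 bond order of 1.49 and a C6-C1 bond order of 1.42.

Bond orders can also be put as progress: N9-C1 stands at 27% of its change in bond order, and O7-C2 stands at 66% of its change in bond order. On average the two forming and breaking bonds stand at 46% of their change in bond order. As to the look of the saddle point, the blind forecast that the transition state would be central holds: the transition state is central. Along the path the bonds change in one stage, and along the path O7-C2 changes before N9-C1.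

That leaves the energy, and one convention has to come first. Barriers are counted from the minimum at the reactant end of the path; unless something else is named they are given in electronic energy, in the gas phase, at PBE0-D3(BJ)/def2-SVP//B3LYP-D3(BJ)/def2-SVP. Take the two ends of the path to begin with, where the calculation has a reaction energy of -13.9 kcal/mol in electronic energy between the minima at the two ends of the path at PBE0-D3(BJ)/def2-SVP//B3LYP-D3(BJ)/def2-SVP in the gas phase. For the climb itself, with the saddle point and the minima on both sides kept as optimised at B3LYP-D3(BJ)/def2-SVP, the barrier in electronic energy above the minimum at the reactant end of the path in the gas phase comes to 28.4 kcal/mol at B3LYP-D3(BJ)/def2-SVP, 32.4 kcal/mol at B3LYP/6-31G(d), 37.7 kcal/mol at M06-2X/6-31G(d), 33.3 kcal/mol at ωB97X-D/6-311+G(d,p) and 32.8 kcal/mol at PBE0-D3(BJ)/def2-SVP. The blind forecast of 26.0 kcal/mol for the barrier in electronic energy above the minimum at the reactant end of the path at PBE0-D3(BJ)/def2-SVP//B3LYP-D3(BJ)/def2-SVP in the gas phase came out 6.8 kcal/mol too low.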